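The starting molecule `C=C1C[O:2][C:5](=O)[O:8][C:1]1=C` is a six-membered cyclic carbonate. Its carbonyl carbon C5 carries one oxygen outside the ring and two oxygens inside it, O2 and O8. O2 is joined on its other side to a methylene group. O8 is joined to C1, a ring carbon that bears an exocyclic methylene group. The ring carbon between C1 and the methylene group bears a second exocyclic methylene group.

Which bonds must change to reach `C=C1C[O:2][C:1]1=C` and `O=[C:5]=[O:8]`? Carbon dioxide has to leave the ring. C1-O8 breaks and C5-O2 breaks, which sets C5 free along with O8 and the outer oxygen. C1-O2 forms, and the remaining atoms close to a four-membered cyclic ether that keeps both exocyclic methylene groups. C5-O8 rises to a double bond in the departing triatomic molecule.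

What does the saddle point look like? There the reacting atoms C1, O2, C5 and O8 form a ring of four atoms. The saddle point and the minima on both sides of it were optimised at B3LYP-D3(BJ)/def2-SVP, and every other level enters as a single point on those structures.

How high is the barrier, and how far does the number depend on the level that is named with it? An energy needs its convention before it can be read: the level is B3LYP-D3(BJ)/def2-SVP in the gas phase and the energies are given in electronic energy, unless something else is named; a barrier is counted from the minimum at the reactant end of the path.

What does leaving out the dispersion term from the level's name do to the number? On these structures, in electronic energy in the gas phase, the change from B3LYP-D3(BJ)/def2-SVP to B3LYP/def2-SVP//B3LYP-D3(BJ)/def2-SVP moves the barrier, counted from the minimum at the reactant end of the path, by 0.3 kcal/mol, which counts as about the same.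

What does the second of the other levels do? The answer of the single points is that in electronic energy in the gas phase, the change from B3LYP-D3(BJ)/def2-SVP to M06-2X/def2-TZVP//B3LYP-D3(BJ)/def2-SVP raises the barrier, counted from the minimum at the reactant end of the path, by 4.8 kcal/mol.

And the third? For this saddle point, in electronic energy in the gas phase, the change from B3LYP-D3(BJ)/def2-SVP to ωB97M-V/def2-TZVP//B3LYP-D3(BJ)/def2-SVP moves the barrier, counted from the minimum at the reactant end of the path, by 0.6 kcal/mol, which counts as about the same.

Which barriers stand behind these shifts? The geometry's own level yields a barrier in electronic energy above the minimum at the reactant end of the path at B3LYP-D3(BJ)/def2-SVP in the gas phase that comes to 73.2 kcal/mol. Next in the same order comes a barrier in electronic energy above the minimum at the reactant end of the path at B3LYP/def2-SVP//B3LYP-D3(BJ)/def2-SVP in the gas phase that comes to 73.5 kcal/mol. The single points then give a barrier in electronic energy above the minimum at the reactant end of the path at M06-2X/def2-TZVP//B3LYP-D3(BJ)/def2-SVP in the gas phase that comes to 78.0 kcal/mol. The remaining level puts the loss of carbon dioxide at a barrier in electronic energy above the minimum at the reactant end of the path at ωB97M-V/def2-TZVP//B3LYP-D3(BJ)/def2-SVP in the gas phase that comes to 72.6 kcal/mol.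

Where do the products lie relative to the carbonate? The optimised minima have a reaction energy in electronic energy between the minima at the two ends of the path at B3LYP-D3(BJ)/def2-SVP in the gas phase that comes to 8.2 kcal/mol. The second level in the order shows a reaction energy in electronic energy between the minima at the two ends of the path at B3LYP/def2-SVP//B3LYP-D3(BJ)/def2-SVP in the gas phase that comes to 5.9 kcal/mol. The third comes with a reaction energy in electronic energy between the minima at the two ends of the path at M06-2X/def2-TZVP//B3LYP-D3(BJ)/def2-SVP in the gas phase that comes to 9.0 kcal/mol. The list closes with a reaction energy in electronic energy between the minima at the two ends of the path at ωB97M-V/def2-TZVP//B3LYP-D3(BJ)/def2-SVP in the gas phase that comes to 6.5 kcal/mol.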